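`O=c1o[cH:4][cH:6][cH:8][c:7]1C(F)(F)F.Br[C:2]#[CH:3]>>O=C1O[C@@H:4]2[CH:6]=[CH:8][C@@:7]1(C(F)(F)F)[C:2](Br)=[CH:3]2`

`O=c1o[cH:4][cH:6][cH:8][c:7]1C(F)(F)F.FC(F)(F)[C:2]#[CH:3]>>O=C1O[C@@H:4]2[CH:6]=[CH:8][C@@:7]1(C(F)(F)F)[C:2](C(F)(F)F)=[CH:3]2`

The pair shown is made of two reactions of a single class: each time, from left to right as drawn, a Diels-Alder reaction of a 2-pyrone with an alkyne.

The bromo member and the trifluoromethyl member differ in one group, the group on C2: a bromine atom in the bromo member, a trifluoromethyl group in the trifluoromethyl member. On the left-hand side of each reaction stand two molecules. One is the same pyrone in both members, a six-membered ring of one oxygen atom and five carbon atoms, with a carbonyl group beside the ring oxygen and a trifluoromethyl group on C7. The other is an alkyne with the triple bond C2-C3, and C3 carries a hydrogen atom. On the right-hand side of each reaction stands one bicyclic molecule. Its six-membered carbon ring is spanned by a bridge of a carbonyl carbon and an oxygen atom. The right-hand side has two bonds that the left-hand side lacks: C7-C2 and C4-C3. No bond between two atoms is gone. C7-C8 and C6-C4 are single bonds on the right-hand side, C8-C6 is a double bond there, and C2-C3 is a double bond in place of the triple bond. The changed group sits directly on a reacting atom on each side: on the left-hand side on C2, one end of the triple bond; on the right-hand side on C2, which now holds the new bond to C7 and the double bond to C3.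

Neither kind of energy has structures of its own: structures and harmonic frequencies are those of B3LYP-D3(BJ)/def2-SVP; one definition serves both members: right-hand side less left-hand side, taken between the separate, relaxed molecules of the two sides; the four reaction energies are computed at B3LYP-D3(BJ)/def2-SVP for the gas phase; lower means more negative or less positive, and a lower member is named only where the two differ by more than 1.0 kcal/mol; each free energy is that of ideal gases at 1 atm and 298.15 K; both reactions join two molecules into one; the entropy lost with the free motion of two molecules enters only the free energy, with a plus sign.

The reaction energies in electronic energy are -39.9 kcal/mol (the bromo member) and -39.7 kcal/mol (the trifluoromethyl member), 0.2 kcal/mol from each other: no lower member is named.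

In free energy, -23.3 kcal/mol is computed as the reaction energy of the bromo member, -21.7 kcal/mol as that of the trifluoromethyl member; the bromo member's reaction energy is the lower of the two, by 1.6 kcal/mol.

The difference, the trifluoromethyl member's reaction energy less the bromo member's, is what a formal exchange would cost or give: the trifluoromethyl member's reaction forwards together with the bromo member's backwards.

On going from electronic energy to free energy the reaction energy of the bromo member shifts by +16.6 kcal/mol, the one of the trifluoromethyl member by +18.0 kcal/mol: the difference goes from +0.2 kcal/mol to +1.6 kcal/mol, a change of 1.4 kcal/mol.

For 533 counted pairs from 315 reactions of the class, one reaction energy shifts by 17.9 kcal/mol and a pair's difference by 0.6 kcal/mol (median sizes); in eight pairs out of ten the difference changes by 1.9 kcal/mol at most; a lower member is named in electronic energy in 414 pairs; in free energy that member stays lower in 359, gives way in 2, and the call is too close in 53; this pair is one of the pairs counted for the class.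

If a further pair from the class is to be judged, the difference in electronic energy is kept as the estimate in free energy, with 1.9 kcal/mol either way covering eight cases out of ten; of the 414 ranked pairs the ranking survives in 359; one reaction energy alone shifts by 17.9 kcal/mol in the median, at least double the 0.6 kcal/mol of a difference; the counts compare one setting with the other and give no verdict on the harmonic treatment.

In this pair the difference changes by 1.4 kcal/mol, within the rule's 1.9 kcal/mol; in electronic energy no lower member can be named, while in free energy the bromo member lies lower.

How often such an estimate holds was counted on some computed cases of the class; for further cases it may hold less often.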